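What do the drawn structures actually commit us to, before any energy is asked for? The reaction is `N[CH:6]=O.O=C1O[NH:9][C:7]1=O>>N[C:6](=O)[NH:9]OC(=O)[CH:7]=O`. On the one side stands the small amide `N[CH:6]=O`. Its C6 is a carbonyl carbon that carries an amino group and H6. On the other side stands `O=[C:7]1[NH:9]OC1=O`, a four-membered ring built from two adjacent carbonyl carbons, one oxygen and N9. C7 is one of those carbonyl carbons, bonded to N9 and to the second carbonyl carbon, while N9 bears one hydrogen and the ring oxygen.

What has to change? Reading one side against the other, C6-H6 breaks and N9-C7 breaks, while C7-H6 forms and N9-C6 forms. The four-membered ring of the reactant is gone in the open chain of the product, where N9 links C6 to the oxygen and C7 is a carbonyl carbon bearing the former H6.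

The saddle point of this step and the minima on both sides were optimised at B3LYP-D3(BJ)/def2-SVP, and at that saddle point the reacting atoms form a ring of four atoms. Every other level named here is a single point on those geometries. Two things remain open. How high does the saddle point lie? And how far does that number depend on the level at which the energy is taken?

One convention comes before any answer: barriers are counted from the separated molecules; unless something else is named they are given in electronic energy, in the gas phase, at B3LYP-D3(BJ)/def2-SVP.

What does a change of level do? Going from B3LYP-D3(BJ)/def2-SVP to B3LYP/def2-SVP//B3LYP-D3(BJ)/def2-SVP, in electronic energy in the gas phase, raises the barrier, counted from the separated molecules, by 5.0 kcal/mol. Two further levels remain. For the first of them, going from B3LYP-D3(BJ)/def2-SVP to M06-2X/def2-TZVP//B3LYP-D3(BJ)/def2-SVP, in electronic energy in the gas phase, raises the barrier, counted from the separated molecules, by 8.5 kcal/mol. For the second, going from B3LYP-D3(BJ)/def2-SVP to ωB97M-V/def2-TZVP//B3LYP-D3(BJ)/def2-SVP, in electronic energy in the gas phase, raises the barrier, counted from the separated molecules, by 8.6 kcal/mol.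

What, then, are the barriers themselves? With the saddle point and the minima on both sides kept as optimised at B3LYP-D3(BJ)/def2-SVP, the barrier in electronic energy above the separated molecules in the gas phase comes to 50.3 kcal/mol at B3LYP-D3(BJ)/def2-SVP, 55.3 kcal/mol at B3LYP/def2-SVP, 58.8 kcal/mol at M06-2X/def2-TZVP and 58.9 kcal/mol at ωB97M-V/def2-TZVP.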